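What happens in `C[N:3](C)[C@@:7]1(CC2CCCC2)[N:6]=[N:1]1>>C[N:3](C)[C:7]CC1CCCC1.[N:6]#[N:1]`, and what does its barrier come to in two kinds of calculation?

Two bonds have to break, C7-N6 and C7-N1, and no bond forms as drawn. As drawn, from left to right, this step is a loss of dinitrogen from a diazirine to a carbene. The reactant `C[N:3](C)[C:7]1(CC2CCCC2)[N:6]=[N:1]1` has a three-membered ring made of C7, N6 and N1, in which N6 and N1 share a double bond and each is joined to C7 by a single bond. C7 is the only carbon of that ring, and it carries two substituents outside it. One is a dimethylamino group, attached through N3. The other is a methylene carbon that links C7 to a cyclopentane ring. N6 and N1 carry nothing beyond their ring bonds. In the carbene `C[N:3](C)[C:7]CC1CCCC1`, C7 is a two-coordinate carbon, bonded to N3 and the methylene carbon alone. N6-N1 rises to a triple bond, and N6 and N1 leave as dinitrogen, `N#N`.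

Counted from the reactant at its lowest located minimum: electronic energies, gas phase, geometries from B3LYP-D3(BJ)/def2-SVP throughout. At B3LYP-D3(BJ)/def2-SVP this step's barrier is 17.2 kcal/mol, at B3LYP-D3(BJ)/def2-TZVP 13.8 kcal/mol: a move by -3.4 kcal/mol. For that change the class's median is -4.3 kcal/mol over 57 steps computed alike; eight of ten lie between -5.3 kcal/mol and -3.3 kcal/mol; this step lies inside that span. The barrier at B3LYP-D3(BJ)/def2-SVP with the class's median added came within 1.0 kcal/mol of the barrier at B3LYP-D3(BJ)/def2-TZVP in eight of ten or more of these steps: allow for as much on a next step of the class. Taken as it is, this step's barrier at B3LYP-D3(BJ)/def2-SVP misses the one at B3LYP-D3(BJ)/def2-TZVP by 3.4 kcal/mol; the class's median added gives a sum of 12.9 kcal/mol, 0.9 kcal/mol away: within the allowance. The 57 steps counted include this step.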